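Which bonds have to be made and broken in `[CH:7]#[N+:2][CH2-:5].CO/[CH:8]=[CH:3]/[N+](=O)[O-]>>CO[C@H:8]1[CH2:5][N:2]=[CH:7][C@@H:3]1[N+](=O)[O-]`, and what becomes of its barrier when the calculation changes?

As drawn, from left to right, this step is a 1,3-dipolar cycloaddition of a nitrile ylide to an alkene.

Two bonds have to be made, C7-C3 and C5-C8, and each of them joins carbon to carbon. Of the bonds drawn in the two reactants, none breaks outright, and C3-C8 drops to a single bond. Now take the molecules one at a time. The nitrile ylide `[CH:7]#[N+:2][CH2-:5]` is a chain of three heavy atoms with N2 in the middle, and N2 bears a formal positive charge. C7 is the end that carries one hydrogen, and it is tied to N2 by a triple bond. C5 is the other end, a methylene carbon with a formal negative charge, joined to N2 by a single bond. The alkene `CO/[CH:8]=[CH:3]/[N+](=O)[O-]` has two carbons, C8 and C3, joined by a double bond, and each of them carries one hydrogen. C8 bears the methoxy group through its oxygen, and C3 bears the nitro group through its nitrogen. The two groups are drawn trans across the double bond. The methylene end C5 bonds to C8, the carbon with the methoxy group, and C7 bonds to C3, the carbon with the nitro group. What is new in the product `CO[C@H:8]1[CH2:5][N:2]=[CH:7][C@@H:3]1[N+](=O)[O-]` is a five-membered ring of C8, C5, N2, C7 and C3, with a carbon-nitrogen double bond between N2 and C7. The formal charges on N2 and C5 are gone. C8 keeps its methoxy group and C3 its nitro group, and both carbons are drawn as stereocentres.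

On geometries from B3LYP-D3(BJ)/def2-SVP throughout: electronic energies in the gas phase, with barriers from the separated molecules. Between B3LYP-D3(BJ)/def2-SVP and ωB97M-V/def2-TZVP this step's barrier moves by +2.7 kcal/mol: from 4.5 kcal/mol to 7.2 kcal/mol. Of its class 104 steps are computed alike: for them that move has a median of +2.7 kcal/mol, and eight of ten lie between +2.2 kcal/mol and +3.2 kcal/mol: this step lies inside that span. Add the class's median to a barrier at B3LYP-D3(BJ)/def2-SVP: in eight of ten or more of these steps the sum lay within 0.5 kcal/mol of the barrier at ωB97M-V/def2-TZVP; on a next step of the class allow for as much. For this step the sum is 7.2 kcal/mol and the barrier at ωB97M-V/def2-TZVP 7.2 kcal/mol: 0.0 kcal/mol apart, within the allowance; with nothing added the two barriers lie 2.7 kcal/mol apart; this step is one of the 104 steps counted.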